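Which bonds change in the step `C[N:5]([CH:4]=[O:3])[Si:2](C)(C)C>>C/[N:5]=[CH:4]/[O:3][Si:2](C)(C)C`, where does this step stand in its class, and what margin belongs on a further step of that class? The reactant is a formamide: N5 carries a methyl group and a trimethylsilyl group through Si2, and it is bonded to the formyl carbon C4, which bears one hydrogen and a double bond to O3. O3 has no other partner on this side, and N5 has no hydrogen. As drawn, from left to right, this step is a 1,3-shift of a silyl group from nitrogen to oxygen. The product is a silyl imidate: N5 carries the methyl group and a double bond to C4, and O3 stands between C4 and Si2 with a single bond to each. Si2-O3 is the new bond on the product side, and Si2-N5 is gone. N5-C4 rises to a double bond and C4-O3 drops to a single bond. One set of geometries, optimised at B3LYP-D3(BJ)/def2-SVP, serves both levels; a reaction energy is the difference between the reactant and the product, each at its lowest located minimum; all energies are electronic energies in the gas phase. This step's reaction energy reads 4.0 kcal/mol at B3LYP-D3(BJ)/def2-SVP and 1.6 kcal/mol at ωB97M-V/def2-TZVP; that is a shift of -2.4 kcal/mol. In this class, with 198 steps counted, the shift has its median at -1.7 kcal/mol; -2.9 kcal/mol to -1.3 kcal/mol holds eight of ten; this step, one of those counted, lies inside that span. With a further step of this class in hand, its reaction energy at B3LYP-D3(BJ)/def2-SVP less 1.7 kcal/mol stands for the one at ωB97M-V/def2-TZVP, allowing 1.2 kcal/mol (how far the span above reaches from its median); that margin is on the change of level alone. On this step: 4.0 kcal/mol less 1.7 kcal/mol gives 2.3 kcal/mol; the value computed at ωB97M-V/def2-TZVP is 1.6 kcal/mol, a gap of 0.7 kcal/mol, inside the margin.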